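Notes to self on what "the barrier" means for `C/[N+:5]([O-:6])=[CH:1]/C1CC1.C[C:3]#[CH:9]>>C[N:5]1[O:6][CH:9]=[C:3](C)[C@@H:1]1C1CC1`. Start from the drawing. In `C/[N+:5]([O-:6])=[CH:1]/C1CC1` the nitrogen N5 carries a methyl group, O6 carries the formal negative charge, and C1 carries a hydrogen and a cyclopropyl ring. In `C[C:3]#[CH:9]` C3 bears a methyl group and C9 bears a hydrogen. C1-C3 forms and O6-C9 forms, which gives the ring of `CC1=CON(C)[C@H]1C1CC1`.

Blind reasoning next. The forecaster reasoned that propyne has no group that would pull its empty orbital down. It thought the methyl group would push that orbital up a bit and add some cost of its own. The cyclopropyl group was expected to change hardly anything. For the reaction energy the forecaster argued that two pi bonds would be traded for two sigma bonds. It reasoned that the pi bond of an alkyne should be easy to give up.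

Convention before any number: barriers are counted from the separated molecules; unless something else is named they are given in electronic energy, in the gas phase, at ωB97M-V/def2-TZVP//B3LYP-D3(BJ)/def2-SVP. For the saddle point the calculation finds a 16.7 kcal/mol barrier in electronic energy above the separated molecules at ωB97M-V/def2-TZVP//B3LYP-D3(BJ)/def2-SVP in the gas phase. On the height, the blind forecast of 17.0 kcal/mol for the barrier in electronic energy above the separated molecules at ωB97M-V/def2-TZVP//B3LYP-D3(BJ)/def2-SVP in the gas phase lies 0.3 kcal/mol over the calculated value and counts as a hit. The product side comes with a reaction energy of -47.4 kcal/mol in electronic energy between the separate, relaxed molecules of the two sides at ωB97M-V/def2-TZVP//B3LYP-D3(BJ)/def2-SVP in the gas phase. The blind forecast of -42.0 kcal/mol for the reaction energy in electronic energy between the separate, relaxed molecules of the two sides at ωB97M-V/def2-TZVP//B3LYP-D3(BJ)/def2-SVP in the gas phase lies 5.4 kcal/mol over the calculated value.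

Now the kinds of energy. Zero-point energy is the vibrational energy that a molecule keeps even in its ground vibrational state. With it included I get an 18.1 kcal/mol barrier in electronic energy with zero-point energy above the separated molecules at ωB97M-V/def2-TZVP//B3LYP-D3(BJ)/def2-SVP in the gas phase. Next in the row stands a 17.4 kcal/mol barrier in enthalpy above the separated molecules at ωB97M-V/def2-TZVP//B3LYP-D3(BJ)/def2-SVP in the gas phase. The free-energy step is the one to remember: going from electronic energy to free energy (harmonic, 1 atm) at B3LYP-D3(BJ)/def2-SVP in the gas phase raises the barrier, counted from the separated molecules, by 13.3 kcal/mol. The same saddle point then reads as a 30.1 kcal/mol barrier in free energy (harmonic, 1 atm) above the separated molecules at ωB97M-V/def2-TZVP//B3LYP-D3(BJ)/def2-SVP in the gas phase. Treating the low modes differently leaves a 29.9 kcal/mol barrier in free energy (low modes after Grimme, 1 atm) above the separated molecules at ωB97M-V/def2-TZVP//B3LYP-D3(BJ)/def2-SVP in the gas phase. Changing the standard state as well leads to a 28.0 kcal/mol barrier in free energy (low modes after Grimme, 1 M) above the separated molecules at ωB97M-V/def2-TZVP//B3LYP-D3(BJ)/def2-SVP in the gas phase.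

Last, the starting point of the count. The two partners can form a complex, and from there the computed climb is a 22.4 kcal/mol barrier in electronic energy above the complex of the two partners at ωB97M-V/def2-TZVP//B3LYP-D3(BJ)/def2-SVP in the gas phase. At the geometry level, counted from the complex of the two partners the barrier in electronic energy at B3LYP-D3(BJ)/def2-SVP in the gas phase is 7.7 kcal/mol higher than counted from the separated molecules. The depth of the complex is no sharp number here: in a double-zeta basis close partners borrow each other's basis functions, and that lowers both the complex and the transition state by a few kcal/mol against the separated molecules.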